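`CC(C)O/[CH:6]=[CH:3]\[CH2:9][O:2][C:4]#[N:1]>>CC(C)O[C@@H:6]([CH:3]=[CH2:9])[N:1]=[C:4]=[O:2]`

`N#CC/[CH:6]=[CH:3]\[CH2:9][O:2][C:4]#[N:1]>>N#CC[C@@H:6]([CH:3]=[CH2:9])[N:1]=[C:4]=[O:2]`

The two reactions drawn here belong to one class: read from left to right, each is a [3,3]-sigmatropic rearrangement of an allylic cyanate or thiocyanate to an isocyanate or isothiocyanate.

What stays the same in the isopropoxy member and the cyanomethyl member: the reacting chain of six atoms, N1, C4, O2, C9, C3, C6. N1 and C4 are the triple-bonded end of the cyanate, O2 ties C4 to the methylene carbon C9, and C9 is joined to C3, which is double-bonded to C6. In both reactions N1-C6 forms and O2-C9 breaks. C3-C6 drops to a single bond, C9-C3 rises to a double bond, and C4-O2 rises to a double bond; N1-C4 is drawn triple on the left and double on the right. The one change is the group on C6, an atom that gains a bond. The isopropoxy member carries an isopropoxy group there, attached through its oxygen. The cyanomethyl member carries a cyanomethyl group there, attached through its methylene carbon, and the cyano group of that arm stands outside the reacting chain. Each product is an isocyanate: N1, C4 and O2 make up the isocyanate unit, now on C6, and C3 with C9 is a terminal vinyl group on that same carbon. C6 keeps its hydrogen and its varied group, and is drawn as a stereocentre.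

Both media are asked on one set of geometries, optimised in the gas phase; two barriers that lie 1.0 kcal/mol or less apart count as too close to call; electronic energy and the level B3LYP-D3(BJ)/def2-SVP hold for every barrier here; the two barriers have one kind of zero: the reactant at its lowest located minimum.

In the gas phase the barrier is 9.3 kcal/mol for the isopropoxy member and 15.6 kcal/mol for the cyanomethyl member; the gap is 6.3 kcal/mol, and the lower barrier is the isopropoxy member's.

The barriers in a conductor-like polarizable continuum model of toluene are 7.5 kcal/mol for the isopropoxy member and 14.5 kcal/mol for the cyanomethyl member: the two lie 7.0 kcal/mol apart, and the isopropoxy member has the lower barrier.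

The barriers move by -1.8 kcal/mol for the isopropoxy member and by -1.1 kcal/mol for the cyanomethyl member between the gas phase and the conductor-like model of toluene; with its sign, as the cyanomethyl member's barrier less the isopropoxy member's, the gap reads +6.3 kcal/mol and then +7.0 kcal/mol: a move of 0.7 kcal/mol.

With 206 pairs of 148 reactions of this class counted, barriers move by 0.6 kcal/mol in the median, gaps by 0.4 kcal/mol, each taken without its sign; in eight of ten pairs the gap moves by 1.1 kcal/mol at most; where the gap is called in the gas phase, in 141 pairs, the order holds in the conductor-like model of toluene in 137, turns in none and is too close to call in 4; this pair is among those counted.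

For a further pair of this class, what the gap is in the gas phase serves as the estimate in the conductor-like model of toluene, and 1.1 kcal/mol is what eight of ten keep within; the barriers themselves move somewhat further: 0.6 kcal/mol in the median against 0.4 kcal/mol, less than twice as far; these numbers leave aside how near the continuum model comes to the truth.

This pair's gap moves by 0.7 kcal/mol, within the 1.1 kcal/mol that eight of ten keep; and the order stands: the lower barrier is the isopropoxy member's in the gas phase and in the conductor-like model of toluene.

How often such an estimate holds was counted on some computed cases of the class; for further cases it may hold less often.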